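Look at what is drawn here: `C([C@@H:7]1[C@H:3]([C@@H](O)[C@H](n2ccc([nH]c2=O)=O)O1)[O:2][C:4](C)=[O:9])Cl>>[O:2]=[C:4](C)[OH:9].c1cc(=O)[nH]c(n1[C@@H]1O[C:7](=[CH:3][C@H]1O)CCl)=O`. Take the left side. The five-membered ring holds one oxygen, and on its C3 sits an acetate group, bound through O2. That group has C4 as its carbonyl carbon and O9 as its carbonyl oxygen. Right beside C3 in the ring stands C7, which bears the hydrogen H7, a chloromethyl group and the ring oxygen. The two remaining ring carbons carry a hydroxyl group and a nitrogen-bound ring with two carbonyl groups, and neither of those carbons is a reacting atom.

The reaction is a loss of acetic acid from an acetate.

What has to change? O9-H7 forms, while O2-C3 and C7-H7 break. That makes one new bond and two lost ones. C3-C7 becomes double in the ring. C4-O2 becomes double, and C4-O9 becomes single. So the carbonyl oxygen on the left becomes the hydroxyl oxygen of acetic acid on the right.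

That leaves you with questions. How far from C3 is O2 in the transition structure? Does H7 stand closer to C7 or to O9? And how large is the barrier?

For scale, the two drawn bonds that break come with an O2-C3 separation of 1.44 Å in the path's first minimum and a C7-H7 distance of 1.10 Å at the reactant end. The hydroxyl group of acetic acid has an O9-H7 distance of 0.98 Å at the product end of the path. And the saddle point itself? The optimised structure shows O9-H7 measuring 1.35 Å and O2-C3 at 2.08 Å and C7-H7 at 1.30 Å at the transition state.

Now the bond orders: the Wiberg bond orders were computed with GFN2-xTB. For the two bonds that break, the calculation shows an O2-C3 bond order of 0.26 at the saddle and a C7-H7 bond order of 0.45. The bond that forms shows an O9-H7 bond order of 0.34. Around C4 you find a C4-O2 bond order of 1.45 and a C4-O9 bond order of 1.43. In the ring there is a C3-C7 bond order of 1.33.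

What about the energy? Before the answer, note the setting: gas-phase electronic energy, with barriers counted from the minimum on the reactant side. Behind energies and geometries stands the neural network potential OrbMol v2. The potential aims to copy ωB97M-V with def2-TZVPD. A small network taught on related steps at the potential's target DFT level corrected the electronic energies. The computation returns a barrier of 52.6 kcal/mol. And where does the step finish? It comes out with a 3.1 kcal/mol reaction energy from start to end of the path, where the products lie together as one complex. The path was followed from a single initial conformer. Zero-point energy is missing from the electronic energies, while a hydrogen moves in this step. Not drawn is a hydrogen bond at all three points, from a hydroxyl hydrogen to O2.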